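Problem. The ester `CCC(=O)OC` gives up ethene in the step `CO[C:3](=[O:6])[CH2:9][CH3:2]>>C[O+]=[C-:3][OH:6].[CH2:2]=[CH2:9]`. How high is the barrier, and what is the reaction energy? The answer is wanted in the following convention. The data set of Grambow, Pattanaik and Green gives the saddle point and the energies at ωB97X-D3/def2-TZVP: electronic energies in the gas phase, each side as the set optimised it, the molecules of a side together as one complex. Ours, at B3LYP-D3(BJ)/def2-SVP on the set's geometries, are the bond orders (Wiberg, IAO basis), the IAO charges and any energy named at that level. The set checked that the motion of the imaginary mode fits the bonds that change, and it reports no path followed down from the saddle point.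

Which bonds change? Read from the drawn structures, H2 sits on the terminal carbon C2 in the reactant and on the carbonyl oxygen O6 in the product. O6-H2 forms, C2-H2 breaks, and C9-C3 breaks. C2-C9 rises to a double bond, as does the bond from C3 to the methoxy oxygen, and C3-O6 drops to a single bond. In the product C3 keeps two oxygen neighbours and carries a formal negative charge beside a positively charged methoxy oxygen.

What kind of transition state is this? The reacting atoms O6, C3, C9, C2 and H2 form a ring of five atoms.

What would one expect for the barrier? The forecaster reasoned that a carbon left with only two oxygen neighbours should be costly next to the ester. It reasoned that ethene should repay only part of that cost. The barrier was therefore expected to be high, since the hydrogen would come from an unactivated alkyl carbon with no conjugative help.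

Where would one expect the hydrogen? The forecaster pictured a product-like saddle point, so it expected C2-H2 to be stretched beyond its normal length and O6-H2 to be close to a finished hydroxyl bond.

How high is the climb? For this ester the calculation gives a barrier above the reactant that comes to 90.9 kcal/mol. On that height: the blind forecast of 76.0 kcal/mol for the barrier was 14.9 kcal/mol too low.

What does the product side cost? The computed structures yield a reaction energy that comes to 75.0 kcal/mol. For the back reaction that leaves a reverse barrier of 15.8 kcal/mol above the products' complex.

Where does the saddle point stand? The transition state is late, and the three forming and breaking bonds have made 69% of their change in bond order on average at the transition state.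

Where is H2 in that picture? The optimised saddle point has 1.10 Å for O6-H2 and 2.20 Å for C9-C3 and 1.58 Å for C2-H2. For reference, the reactant shows C2-H2 at 1.09 Å in the reactant, and the other side shows O6-H2 at 0.97 Å in the products' complex. The blind forecast of 1.18 Å for O6-H2 at the transition state was 0.08 Å too long, which counts as a hit. As for the bond that H2 leaves: the forecast of 1.42 Å for C2-H2 was 0.16 Å too short.

How do the two bonds to H2 compare? At the transition state, C2-H2 and O6-H2 are about equally far along.

Answer: a barrier of 90.9 kcal/mol above the reactant at ωB97X-D3/def2-TZVP; a reaction energy of 75.0 kcal/mol at ωB97X-D3/def2-TZVP.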